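Before any energy, look at what is drawn: `C[S:7]Cc1ccoc1.COC[CH2:4][Br:5]>>COC[CH2:4][S@@+:7](C)Cc1ccoc1.[Br-:5]`. S7 carries a methyl group and a methylene group. That methylene group joins a five-membered ring holding one oxygen atom. C4 is a methylene carbon bearing Br5, and its neighbouring methylene carbon bears a methoxy group. On the right, S7 has three carbon groups and a positive formal charge, and Br5 stands alone as an anion with a negative formal charge. Two bonds change: S7-C4 forms and C4-Br5 breaks. The step drawn here, read from left to right, is a bimolecular alkylation of a sulfide by an alkyl halide to a sulfonium salt.

What has to be known before anyone speaks of the barrier of this step? How high does the saddle point stand? Above which zero, and in which kind of energy? Does the number stay put when the method of the energy changes? What part does the surrounding medium play? Where does the step end up? Each question needs its terms fixed: the level is ωB97M-V/def2-TZVP//B3LYP-D3(BJ)/ma-def2-SVP (with p functions on hydrogen) in a conductor-like polarizable continuum model of acetonitrile and the energies are given in electronic energy, unless something else is named; a barrier is counted from the separated molecules; the geometries were optimised in that medium too. On those terms, the saddle point carries a barrier in electronic energy above the separated molecules at ωB97M-V/def2-TZVP//B3LYP-D3(BJ)/ma-def2-SVP (with p functions on hydrogen) in a conductor-like polarizable continuum model of acetonitrile that comes to 19.0 kcal/mol.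

That is one number for one saddle point, and a sceptic asks at once what it owes to the method. The test keeps the structures and changes the method of the energy alone. The barrier in electronic energy above the separated molecules in a conductor-like polarizable continuum model of acetonitrile, always with the saddle point and the minima on both sides as optimised at B3LYP-D3(BJ)/ma-def2-SVP (with p functions on hydrogen), comes to 12.5 kcal/mol at B3LYP-D3(BJ)/ma-def2-SVP (with p functions on hydrogen), 18.9 kcal/mol at M06-2X/def2-TZVP, 16.2 kcal/mol at PBE0-D3(BJ)/def2-TZVP, 19.6 kcal/mol at ωB97X-D/def2-TZVP and 19.0 kcal/mol at ωB97M-V/def2-TZVP.

Next comes the medium, with the method and the structures held still. What happens when the continuum is switched on? For the first of three media, going from the gas phase to a conductor-like polarizable continuum model of dichloromethane at B3LYP-D3(BJ)/ma-def2-SVP (with p functions on hydrogen), both on the geometries optimised in a conductor-like polarizable continuum model of acetonitrile, in electronic energy, lowers the barrier, counted from the separated molecules, by 4.0 kcal/mol. For the second, going from the gas phase to a conductor-like polarizable continuum model of acetonitrile at B3LYP-D3(BJ)/ma-def2-SVP (with p functions on hydrogen), both on the geometries optimised in a conductor-like polarizable continuum model of acetonitrile, in electronic energy, lowers the barrier, counted from the separated molecules, by 4.6 kcal/mol. For the third, going from the gas phase to a conductor-like polarizable continuum model of water at B3LYP-D3(BJ)/ma-def2-SVP (with p functions on hydrogen), both on the geometries optimised in a conductor-like polarizable continuum model of acetonitrile, in electronic energy, lowers the barrier, counted from the separated molecules, by 4.7 kcal/mol.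

One question remains: where does the path lead once S7-C4 stands and Br5 has gone? The calculation finds a -9.3 kcal/mol reaction energy in electronic energy between the minima at the two ends of the path at B3LYP-D3(BJ)/ma-def2-SVP (with p functions on hydrogen) in a conductor-like polarizable continuum model of acetonitrile. The step has a -8.3 kcal/mol reaction energy in electronic energy between the minima at the two ends of the path at ωB97M-V/def2-TZVP//B3LYP-D3(BJ)/ma-def2-SVP (with p functions on hydrogen) in a conductor-like polarizable continuum model of acetonitrile.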